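`O=c1o[cH:5][c:8](C(F)(F)F)[cH:9][cH:2]1.CO[C:6]#[CH:7]>>CO[C:6]1=[CH:7][C@@H:5]2OC(=O)[C@H:2]1[CH:9]=[C:8]2C(F)(F)F`

`O=c1o[cH:5][c:8](C(F)(F)F)[cH:9][cH:2]1.O=[N+]([O-])c1ccc([C:6]#[CH:7])cc1>>O=C1O[C@H:5]2[C:8](C(F)(F)F)=[CH:9][C@@H:2]1[C:6](c1ccc([N+](=O)[O-])cc1)=[CH:7]2`

The two reactions drawn here belong to one class: read from left to right, each is a Diels-Alder reaction of a 2-pyrone with an alkyne.

The methoxy member and the 4-nitrophenyl member start from the same pyrone, a six-membered ring of five carbons and one oxygen, with the carbonyl carbon sitting between the ring oxygen and C2. C5 is the ring carbon on the other side of that oxygen. A trifluoromethyl group sits on C8, and C9 lies between C8 and C2. Each partner is a terminal alkyne: C7 carries a hydrogen, and C6 carries the group. The bond work is the same in both members. C2-C6 and C5-C7 form, joining the alkyne across the pyrone ring. No bond breaks as drawn. C6-C7 goes from a triple bond to a double bond, C9-C8 rises to a double bond, and C2-C9 and C8-C5 drop to single bonds. The one change is the group on C6, an atom that gains a bond. In the methoxy member, C6 is bonded to the oxygen of a methoxy group. In the 4-nitrophenyl member, C6 is bonded to a carbon of a benzene ring, and the nitro group stands at the opposite end of that ring, further off from the reacting atoms. Each product is a bridged bicyclic lactone, with C2 and C5 as the bridgeheads, linked by three two-atom bridges: C6-C7, C9-C8 and the ester unit.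

Gaps of 1.0 kcal/mol or less are left uncalled; the kind of energy and the level stay the same throughout: electronic energy, at B3LYP-D3(BJ)/def2-SVP; each structure is the one optimised in the gas phase, and the solvent model is laid on it by a single point; the zero of both barriers is the separated molecules.

In the gas phase the barrier is 14.8 kcal/mol for the methoxy member and 15.9 kcal/mol for the 4-nitrophenyl member; between the two lies a gap of 1.1 kcal/mol, the methoxy member being the lower.

In a conductor-like polarizable continuum model of toluene the calculation gives 15.2 kcal/mol for the methoxy member and 16.3 kcal/mol for the 4-nitrophenyl member: the two lie 1.1 kcal/mol apart, and the methoxy member has the lower barrier.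

With the change of medium the methoxy member's barrier moves by +0.4 kcal/mol and the 4-nitrophenyl member's by +0.4 kcal/mol: taken as the 4-nitrophenyl member's barrier less the methoxy member's, the gap is +1.1 kcal/mol before the change and after, no move to the tenth.

Over 533 counted pairs, made of 315 reactions of this class, 0.7 kcal/mol is the median size of a barrier's move and 0.2 kcal/mol that of a gap's; eight of ten gaps move by 0.5 kcal/mol or less; the order that is called in the gas phase, in 344 pairs, stands in the conductor-like model of toluene in 320, is turned round in none and is too close to call in 24; this pair is one of those counted.

Where a further pair of the class comes in, the estimate of the gap in the conductor-like model of toluene is the gap in the gas phase, to within 0.5 kcal/mol in eight cases of ten; against a gap's 0.2 kcal/mol, a barrier's own median move is 0.7 kcal/mol: twice as much or more; these numbers leave aside how near the continuum model comes to the truth.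

This pair's gap moves by 0.0 kcal/mol, within the 0.5 kcal/mol that eight of ten keep; and the order stands: the lower barrier is the methoxy member's in the gas phase and in the conductor-like model of toluene.

How often such an estimate holds was counted on some computed cases of the class; for further cases it may hold less often.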